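Let us start with what sits where in `CO[C:7]([CH:6]=[CH2:9])=[CH2:8].C[C:1](C(=O)C(F)(F)F)=[CH2:2]>>CO[C:7]1=[CH:6][CH2:9][CH2:2][C@@:1](C)(C(=O)C(F)(F)F)[CH2:8]1`. A methoxy group sits on C7, and C7 is joined to C6 and to the methylene end C8. C6 in turn carries the second methylene end, C9. In the other molecule, C1 bears a methyl group and a trifluoroacetyl group, and C2 is a bare methylene end. Two bonds form, C9-C2 and C8-C1, and a six-membered ring closes. C6-C7 rises to a double bond, while C9-C6, C7-C8 and C2-C1 each drop to a single bond.

As drawn, from left to right, this step is a Diels-Alder reaction.

The forecaster reasoned that the methoxy group would push electron density to C8 and C9 (mistakenly for C9, since resonance carries that density only to C8) and that the trifluoromethyl ketone would leave the alkene short of electrons. It reasoned that this match would ease the reaction. The forecaster expected the two groups on C1 to raise the barrier. For the energy of the whole step, the forecaster reasoned that two pi bonds would become two sigma bonds in a six-membered ring. It expected that gain to outweigh the cost of the quaternary carbon at C1.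

Now we ask how high the climb is. Unless something else is named, barriers are counted from the separated molecules and given in electronic energy, in the gas phase, at ωB97M-V/def2-TZVP//B3LYP-D3(BJ)/def2-SVP. This step's numbers are for its exo transition state. The calculation gives a barrier of 18.1 kcal/mol at ωB97M-V/def2-TZVP//B3LYP-D3(BJ)/def2-SVP in the gas phase, in electronic energy, above the separated molecules. The blind forecast of 14.0 kcal/mol for the barrier in electronic energy above the separated molecules at ωB97M-V/def2-TZVP//B3LYP-D3(BJ)/def2-SVP in the gas phase turned out 4.1 kcal/mol too low.

We go on along the kinds of energy. Next on our ladder stands a barrier of 19.8 kcal/mol at ωB97M-V/def2-TZVP//B3LYP-D3(BJ)/def2-SVP in the gas phase, in electronic energy with zero-point energy, above the separated molecules. Then comes a barrier of 19.1 kcal/mol at ωB97M-V/def2-TZVP//B3LYP-D3(BJ)/def2-SVP in the gas phase, in enthalpy, above the separated molecules. The next rung holds a barrier of 33.4 kcal/mol at ωB97M-V/def2-TZVP//B3LYP-D3(BJ)/def2-SVP in the gas phase, in free energy (harmonic, 1 atm), above the separated molecules.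

The treatment of low modes after Grimme places each vibration's entropy between that of a harmonic oscillator and that of a free rotor, the softer the vibration the closer to the rotor, while zero-point energy and enthalpy stay harmonic. With that treatment we arrive at a barrier of 34.0 kcal/mol at ωB97M-V/def2-TZVP//B3LYP-D3(BJ)/def2-SVP in the gas phase, in free energy (low modes after Grimme, 1 atm), above the separated molecules. The other standard state gives a barrier of 31.5 kcal/mol at ωB97M-V/def2-TZVP//B3LYP-D3(BJ)/def2-SVP in the gas phase, in free energy (harmonic, 1 M), above the separated molecules and a barrier of 32.1 kcal/mol at ωB97M-V/def2-TZVP//B3LYP-D3(BJ)/def2-SVP in the gas phase, in free energy (low modes after Grimme, 1 M), above the separated molecules.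

We turn to the level of theory, and level after level on the same structures (the saddle point and the minima on both sides, from B3LYP-D3(BJ)/def2-SVP), the barrier in electronic energy above the separated molecules in the gas phase reads 9.6 kcal/mol at B3LYP-D3(BJ)/def2-SVP, 15.0 kcal/mol at M06-2X/6-311+G(d,p), 7.7 kcal/mol at PBE0-D3(BJ)/def2-SVP, 17.8 kcal/mol at ωB97X-D/def2-TZVP and 18.1 kcal/mol at ωB97M-V/def2-TZVP. Each of these has its shift against the geometry's own level. In electronic energy in the gas phase, the change from B3LYP-D3(BJ)/def2-SVP to M06-2X/6-311+G(d,p)//B3LYP-D3(BJ)/def2-SVP raises the barrier, counted from the separated molecules, by 5.4 kcal/mol. In electronic energy in the gas phase, the change from B3LYP-D3(BJ)/def2-SVP to PBE0-D3(BJ)/def2-SVP//B3LYP-D3(BJ)/def2-SVP lowers the barrier, counted from the separated molecules, by 1.9 kcal/mol. In electronic energy in the gas phase, the change from B3LYP-D3(BJ)/def2-SVP to ωB97X-D/def2-TZVP//B3LYP-D3(BJ)/def2-SVP raises the barrier, counted from the separated molecules, by 8.2 kcal/mol.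

Where does the step lead? We find a -28.2 kcal/mol reaction energy at B3LYP-D3(BJ)/def2-SVP in the gas phase, in electronic energy, between the minima at the two ends of the path. We also have a -32.1 kcal/mol reaction energy at ωB97M-V/def2-TZVP//B3LYP-D3(BJ)/def2-SVP in the gas phase, in electronic energy, between the minima at the two ends of the path. The board then shows a -44.9 kcal/mol reaction energy at ωB97M-V/def2-TZVP//B3LYP-D3(BJ)/def2-SVP in the gas phase, in electronic energy, between the separate, relaxed molecules of the two sides. The blind forecast of -37.0 kcal/mol for the reaction energy in electronic energy between the separate, relaxed molecules of the two sides at ωB97M-V/def2-TZVP//B3LYP-D3(BJ)/def2-SVP in the gas phase turned out 7.9 kcal/mol too high.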